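Read the drawing of `CCC(=O)/[C:7](=[CH:1]/[CH-:3][N+:8](C)=[CH2:5])[CH3:2]>>CCC(=O)[C:7](/[CH:1]=[CH:3]\[N:8](C)[CH3:5])=[CH2:2]` group by group. C2 is a methyl carbon on C7, and C7 also carries the ketone carbonyl with its ethyl group. C1 bears one hydrogen and links C7 to C3. C3 holds the formal negative charge and sits on N8, which holds the formal positive charge and a methyl group of its own. C5 is the methylene carbon double-bonded to N8.

As drawn, from left to right, this step is a [1,6] shift of hydrogen from a methyl group, cis to the dipole on the far carbon of the vinyl group, to the methylene end of a vinyl azomethine ylide, giving an N-methyl-1-aminodiene.

H2 has to leave C2 and arrive at C5: H2-C5 forms and H2-C2 breaks. The chain between them reorganises in the same step. As drawn, C2-C7 rises to a double bond, C7-C1 drops to a single bond, C1-C3 rises to a double bond and N8-C5 drops to a single bond. The formal charges on C3 and N8 are gone in the product.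

Open points for me: where does H2 stand at the saddle point, which of its two bonds has come further, and what has the chain done by then?

For scale, the structures at the two ends of the path have H2-C2 measuring 1.12 Å at the reactant end of the path and H2-C5 measuring 1.11 Å at the product end of the path. The saddle point has H2-C5 at 1.47 Å and H2-C2 at 1.29 Å at the transition state, and its motion is a single imaginary frequency of 1054i cm-1.

A note on terms for what comes next: by bond order is meant the Wiberg bond order in the IAO basis, by charge the IAO charge, at B3LYP-D3(BJ)/def2-SVP. The two bonds to H2 show an H2-C5 bond order of 0.38 at the transition state and an H2-C2 bond order of 0.55. H2-C5 stands at 38% of its change in bond order, and H2-C2 stands at 40% of its change in bond order. H2-C2 and H2-C5 are about equally far along at the transition state.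

Now the chain. The saddle point carries a C2-C7 bond order of 1.27 at the transition state and a C7-C1 bond order of 1.35. It also carries a C1-C3 bond order of 1.49 and an N8-C5 bond order of 1.24.

What charge does H2 carry on its way across? The calculation has 0.12 e on H2 at the reactant end of the path and 0.13 e on H2 at the transition state.

Where does this saddle point lie between the two ends? This is an early transition state, and the path has a single stage.

How high is the climb, and where does the step end? For the energies, energies are given in electronic energy at ωB97M-V/def2-TZVP//B3LYP-D3(BJ)/def2-SVP in the gas phase and a barrier is counted from the minimum at the reactant end of the path, unless something else is named. The calculation gives a 6.7 kcal/mol barrier above the minimum at the reactant end of the path, in electronic energy at ωB97M-V/def2-TZVP//B3LYP-D3(BJ)/def2-SVP in the gas phase. The step ends with a -20.5 kcal/mol reaction energy between the minima at the two ends of the path, in electronic energy at ωB97M-V/def2-TZVP//B3LYP-D3(BJ)/def2-SVP in the gas phase.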